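Start from the drawing: `C/[C:2]([CH3:10])=[CH:4]/[N-:1][N+:8]#[C:5]C(F)(F)F>>C[C:2](=[CH2:10])/[CH:4]=[N:1]\[N:8]=[CH:5]\C(F)(F)F`. The nitrile carbon C5 carries the trifluoromethyl group and is bonded to N8, which bears the formal positive charge. N1 bears the formal negative charge and sits on the vinyl carbon C4, and C4 is double-bonded to C2. C2 carries two methyl groups, and one of them is C10, the carbon that holds H10. The step drawn here, read from left to right, is a [1,6] shift of hydrogen from a methyl group, cis to the dipole on the far carbon of the vinyl group, to the nitrile carbon of an N-vinyl nitrile imine, giving an azine. This shift is one of two rival steps of this nitrile imine, and this calculation does not show it to beat the other, ring closure to a 4H-pyrazole.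

Reading the two sides against each other: H10-C10 breaks and H10-C5 forms. In the same step C10-C2 rises to a double bond, C2-C4 drops to a single bond, C4-N1 rises to a double bond and C5-N8 drops from a triple to a double bond.

The saddle point and the minima on both sides were optimised at B3LYP-D3(BJ)/def2-SVP, and every other level in these notes is a single point on those structures. Two questions stay open for me. How high is the saddle point, and what is the reaction energy? And how far do those two numbers differ from one level to the next?

What follows is electronic energy at B3LYP-D3(BJ)/def2-SVP in the gas phase, with each barrier counted from the reactant at its lowest located minimum, wherever nothing else is named. For this step the calculation has a 25.6 kcal/mol barrier at B3LYP-D3(BJ)/def2-SVP in the gas phase, in electronic energy, above the reactant at its lowest located minimum. The step as a whole comes with a -20.3 kcal/mol reaction energy at B3LYP-D3(BJ)/def2-SVP in the gas phase, in electronic energy, between the reactant and the product, each at its lowest located minimum.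

Now the single points, one after the other. Here the saddle point carries a 27.6 kcal/mol barrier at B3LYP/6-31G(d)//B3LYP-D3(BJ)/def2-SVP in the gas phase, in electronic energy, above the reactant at its lowest located minimum. The two ends of the step differ by a -20.4 kcal/mol reaction energy at B3LYP/6-31G(d)//B3LYP-D3(BJ)/def2-SVP in the gas phase, in electronic energy, between the reactant and the product, each at its lowest located minimum. Going from B3LYP-D3(BJ)/def2-SVP to B3LYP/6-31G(d)//B3LYP-D3(BJ)/def2-SVP, in electronic energy in the gas phase, raises the barrier, counted from the reactant at its lowest located minimum, by 2.0 kcal/mol.

Another basis set on the geometry's functional comes next. The saddle point now shows a 27.2 kcal/mol barrier at B3LYP-D3(BJ)/def2-TZVP//B3LYP-D3(BJ)/def2-SVP in the gas phase, in electronic energy, above the reactant at its lowest located minimum. For the whole step I note a -20.5 kcal/mol reaction energy at B3LYP-D3(BJ)/def2-TZVP//B3LYP-D3(BJ)/def2-SVP in the gas phase, in electronic energy, between the reactant and the product, each at its lowest located minimum. Going from B3LYP-D3(BJ)/def2-SVP to B3LYP-D3(BJ)/def2-TZVP//B3LYP-D3(BJ)/def2-SVP, in electronic energy in the gas phase, raises the barrier, counted from the reactant at its lowest located minimum, by 1.6 kcal/mol.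

Then a second functional on the basis set of the geometry. Its entry for the saddle point is a 24.7 kcal/mol barrier at PBE0-D3(BJ)/def2-SVP//B3LYP-D3(BJ)/def2-SVP in the gas phase, in electronic energy, above the reactant at its lowest located minimum. Its entry for the whole step is a -19.6 kcal/mol reaction energy at PBE0-D3(BJ)/def2-SVP//B3LYP-D3(BJ)/def2-SVP in the gas phase, in electronic energy, between the reactant and the product, each at its lowest located minimum. Going from B3LYP-D3(BJ)/def2-SVP to PBE0-D3(BJ)/def2-SVP//B3LYP-D3(BJ)/def2-SVP, in electronic energy in the gas phase, moves the barrier, counted from the reactant at its lowest located minimum, by 0.9 kcal/mol: the two values count as about the same.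

A third functional comes with two basis sets, and I take them one after the other. With ωB97X-D/6-311+G(d,p) the saddle point has a 26.5 kcal/mol barrier at ωB97X-D/6-311+G(d,p)//B3LYP-D3(BJ)/def2-SVP in the gas phase, in electronic energy, above the reactant at its lowest located minimum. The step carries a -24.7 kcal/mol reaction energy at ωB97X-D/6-311+G(d,p)//B3LYP-D3(BJ)/def2-SVP in the gas phase, in electronic energy, between the reactant and the product, each at its lowest located minimum. Going from B3LYP-D3(BJ)/def2-SVP to ωB97X-D/6-311+G(d,p)//B3LYP-D3(BJ)/def2-SVP, in electronic energy in the gas phase, moves the barrier, counted from the reactant at its lowest located minimum, by 0.9 kcal/mol: the two values count as about the same.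

On the second basis set the saddle point has a 27.6 kcal/mol barrier at ωB97X-D/def2-TZVP//B3LYP-D3(BJ)/def2-SVP in the gas phase, in electronic energy, above the reactant at its lowest located minimum. The step there carries a -23.2 kcal/mol reaction energy at ωB97X-D/def2-TZVP//B3LYP-D3(BJ)/def2-SVP in the gas phase, in electronic energy, between the reactant and the product, each at its lowest located minimum. Going from B3LYP-D3(BJ)/def2-SVP to ωB97X-D/def2-TZVP//B3LYP-D3(BJ)/def2-SVP, in electronic energy in the gas phase, raises the barrier, counted from the reactant at its lowest located minimum, by 2.0 kcal/mol.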